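In the step `CS[C@]1(C)C[C@H:1]2[C:4](=O)[O:3][C@@H:9]1[CH:5]=[CH:8]2>>O=[C:4]=[O:3].CS[C@]1(C)C[CH:1]=[CH:8][CH:5]=[CH:9]1`, the lactone group sits on the two bridgehead carbons that react: its carbonyl carbon C4 on C1 and its ring oxygen O3 on C9. As drawn, from left to right, this step is a retro-Diels-Alder loss of carbon dioxide from the bicyclic adduct of a 2-pyrone and an alkene. Each bridgehead carries one hydrogen. Next to C9 stands a quaternary carbon bearing a methyl group and a methylthio group, and next to C1 stands a methylene group. The third bridge between C1 and C9 is the alkene unit of C8 and C5, with C8 on C1 and C5 on C9. The product side holds two molecules. Carbon dioxide `O=[C:4]=[O:3]` is built from C4, O3 and the carbonyl oxygen of the lactone. The other product, `CS[C@@]1(C)[CH:9]=[CH:5][CH:8]=[CH:1]C1`, is a cyclohexadiene with six carbon atoms in its ring. Two bonds break: C1-C4 and C9-O3. No pair of atoms that was unbonded in the reactant is bonded in the products. The new double bonds are these: C1-C8 rises to a double bond, C5-C9 rises to a double bond, and O3-C4 rises to a double bond. C8-C5 drops to a single bond. C1 and C9 are drawn as stereocentres in the reactant and as alkene carbons in the cyclohexadiene. In this class one molecule becomes two; a single level serves throughout, B3LYP-D3(BJ)/def2-SVP in the gas phase, for geometries and harmonic frequencies too; both reaction energies are taken between the separate, relaxed molecules of the two sides, the reactant side's energy being taken off the product side's. The correction of this step is -3.5 kcal/mol: its reaction energy is -6.5 kcal/mol in electronic energy and -10.0 kcal/mol with zero-point energy. Zero-point energy is what vibrations hold even at absolute zero; where one molecule splits, some of its vibrations turn into translation and rotation of the two parts, which takes from the product side's zero-point energy. Over all 8,144 computed steps in which one molecule becomes two, whatever their class, none larger than 24 non-hydrogen atoms, the median correction is -3.8 kcal/mol, four in five from -5.0 kcal/mol to -2.4 kcal/mol; so a step of no known class is estimated by its electronic reaction energy less 3.8 kcal/mol, with 1.4 kcal/mol as the margin. In this one class 384 steps are counted: median correction -3.6 kcal/mol, four fifths of them between -3.8 kcal/mol and -3.1 kcal/mol; this step's own correction lies inside that range. The reaction energy with zero-point energy of a further step of this class is estimated by its electronic reaction energy less 3.6 kcal/mol, the margin being 0.5 kcal/mol (how far that range reaches from its median); it is the correction's spread that the margin measures: how accurate the reaction energy is at this level is another matter. Worked on this step, the rule by the count of molecules gives -10.3 kcal/mol; computed: -10.0 kcal/mol; 0.3 kcal/mol apart, inside the count's margin of 1.4 kcal/mol. By the class's rule the estimate is -6.5 kcal/mol less 3.6 kcal/mol, or -10.1 kcal/mol: a gap of 0.1 kcal/mol to the computed -10.0 kcal/mol, inside that rule's margin of 0.5 kcal/mol; here the class's rule comes nearer.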